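Start with the anion as drawn, `C[C:9](=O)[O:4][N-:7][C:8](=[O:5])[C:3](C)(C)c1ccncc1`. N7 carries the negative charge and has two neighbours: O4, which bears an acetyl group, and C8, a carbonyl carbon with O5 as its oxygen. The other neighbour of C8 is C3, a carbon with two methyl groups and a pyridine ring on it. The whole step as drawn is `C[C:9](=O)[O:4][N-:7][C:8](=[O:5])[C:3](C)(C)c1ccncc1>>C[C:9](=O)[O-:4].C[C:3](C)(c1ccncc1)[N:7]=[C:8]=[O:5]`. As drawn, from left to right, this step is a Lossen rearrangement of an O-acyl hydroxamate anion to an isocyanate and a carboxylate ion.

Set the two sides against each other. C3-N7 forms, C3-C8 and N7-O4 break, and C8-N7 rises to a double bond. So C3 moves from C8 over to N7, and the acetate ion leaves with the negative charge. For a chemist looking at this drawing, the practical question is the sequence. Does the acetate leave and give something that lives for a while, or does the carbon shift in the same event? The path runs in one stage.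

What does the one saddle point look like? The starting anion has C3-C8 measuring 1.56 Å at the reactant end of the path and N7-O4 measuring 1.45 Å. The optimised transition state has lengths of 2.21 Å for C3-N7 and 1.86 Å for C3-C8 and 2.09 Å for N7-O4 at the transition state, with a single imaginary frequency of 488i cm-1. The charges are IAO charges and the bond orders are of Wiberg's kind, in the IAO basis, at B3LYP-D3(BJ)/ma-def2-SVP (with p functions on hydrogen). How far has each bond come? N7-O4 has made 68% of its change in bond order at the transition state, and C3-C8 has made 49% of its change in bond order. For the new bond, C3-N7 has made 24% of its change in bond order, and along the path C3-N7 lags behind N7-O4. On average the three forming and breaking bonds stand at 47% of their change in bond order at the transition state, and the transition state is central.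

What of the carbon-nitrogen link that ends up double? The saddle point has C8-N7 with a bond order of 1.80 at the transition state. And where is the negative charge on the way? The leaving oxygen O4 carries -0.28 e on O4 at the reactant end of the path and -0.56 e on O4 at the transition state, while N7 carries -0.39 e on N7 at the reactant end of the path and -0.31 e on N7 at the transition state.

Now the energy, the number a bench chemist looks for. The level is M06-2X/def2-TZVP//B3LYP-D3(BJ)/ma-def2-SVP (with p functions on hydrogen) in a conductor-like polarizable continuum model of water, the energies are given in free energy (low modes after Grimme, 1 atm) and a barrier is counted from the minimum at the reactant end of the path, unless something else is named; the geometries were optimised in that medium too. For this step the calculation gives a barrier that comes to 28.5 kcal/mol above the minimum at the reactant end of the path, in free energy (low modes after Grimme, 1 atm) at M06-2X/def2-TZVP//B3LYP-D3(BJ)/ma-def2-SVP (with p functions on hydrogen) in a conductor-like polarizable continuum model of water. Where does the step end, with the isocyanate and the acetate ion apart? The path closes with a -34.8 kcal/mol reaction energy between the minima at the two ends of the path, in free energy (low modes after Grimme, 1 atm) at M06-2X/def2-TZVP//B3LYP-D3(BJ)/ma-def2-SVP (with p functions on hydrogen) in a conductor-like polarizable continuum model of water.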